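The bonds to be made and broken, read off `CN(C)C(=O)[C:2](=[CH2:7])[CH2:1][S@@:4](C)=[O:8]>>CN(C)C(=O)[C:2]([CH2:7][O:8][S:4]C)=[CH2:1]`: C7-O8 forms and C1-S4 breaks. The step drawn here, read from left to right, is a [2,3]-sigmatropic rearrangement of an allylic sulfoxide or selenoxide (the Mislow-Evans type). The reactant is an open chain with no ring anywhere. C2 is the hub: it carries the dimethylamide group through the carbonyl carbon, holds a double bond to the methylene end C7, and has a single bond to C1. It bears no hydrogen. C1 is a methylene group between C2 and S4. S4 is the sulfoxide sulfur, bonded to C1, to a methyl group and, by a double bond as drawn, to O8; the drawing marks S4 as a stereocentre. No formal charge is drawn on S4 or O8. The chain of reacting atoms runs O8, S4, C1, C2, C7, and its two ends, O8 and C7, are the pair that get joined. At the saddle point the reacting atoms form a ring of five atoms. Three further bonds change order: S4-O8 drops to a single bond, C2-C1 rises to a double bond, and C7-C2 drops to a single bond. The dimethylamide group and the methyl group on S4 stay attached as drawn, with none of their bonds on the list of changes. One molecule goes in and one comes out, with nothing lost or taken up. The product, `[CH2:1]=[C:2]([CH2:7][O:8][S:4]C)C(=O)N(C)C`, is again an open chain: C1 is now the methylene end, C7 is a methylene group bonded to O8, and S4 bears just O8 and the methyl group, with no stereocentre marked. Barriers from the reactant at its lowest located minimum, in electronic energy, in the gas phase, on geometries optimised at B3LYP-D3(BJ)/def2-SVP. +6.8 kcal/mol: by so much this step's barrier moves from B3LYP-D3(BJ)/def2-SVP, 15.0 kcal/mol, to B3LYP-D3(BJ)/def2-TZVP, 21.8 kcal/mol. Among the 114 steps of its class computed alike the median move is +5.9 kcal/mol; between +2.4 kcal/mol and +7.3 kcal/mol lie eight of ten: this step lies inside that span. For a next step of this class computed alike: add the class's median to the barrier at B3LYP-D3(BJ)/def2-SVP and allow for 3.5 kcal/mol: in eight of ten or more of these steps the sum lay that near the barrier at B3LYP-D3(BJ)/def2-TZVP. This step's own sum, 20.9 kcal/mol, misses its barrier at B3LYP-D3(BJ)/def2-TZVP by 0.9 kcal/mol: within the allowance; with nothing added the two barriers lie 6.8 kcal/mol apart; this step is itself among the 114 steps counted.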